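The forecaster could see the structures, the bonds that change, the level and the medium. It could see no number of the calculation: no energy, no length, no bond order. All it had to reason from was this step, with labels on the reacting atoms: `CO/[CH:2]=[CH:3]/CCC/[CH:6]=[C:7](\Cl)[CH:4]=[CH2:5]>>CO[C@H:2]1[CH2:5][CH:4]=[C:7](Cl)[C@@H:6]2CCC[C@@H:3]21`.

As drawn, from left to right, this step is an intramolecular Diels-Alder reaction.

What is joined to what? The four-carbon chain of C5, C4, C7 and C6 is the diene, and C7 carries the chlorine. C2 and C3 are the doubly bonded carbons of the dienophile, and C2 carries the methoxy group. A chain of three methylene carbons links C3 to C6. Two bonds form, C5-C2 and C6-C3. C4-C7 rises to a double bond, while C5-C4, C7-C6 and C2-C3 each drop to a single bond. The product has a six-membered ring fused to a five-membered ring.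

What did the forecaster make of the two new bonds? The forecaster reasoned that the methoxy group on C2 would push electron density onto C3. It concluded that C3 would be the nucleophilic end of the dienophile and would attack C6. It argued that the tether would hold C6 close as well. Polarisation and tether should therefore bring C6-C3 well ahead of C5-C2. At the saddle point, C6-C3 was expected to be the shorter of the two. C5-C2 was expected to stay long, waiting for C5 to capture the oxocarbenium-like character developing at C2.

What height should the barrier have? The forecaster reasoned from an activated enol ether dienophile, a simply substituted diene and a flexible tether of three carbons. It judged that the folded cis approach would pay a modest cost, and it concluded on a single figure for the barrier.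

And the look of the saddle point? The forecaster judged it central overall, with one bond fairly advanced and the other barely begun.

How high is the climb in the calculation? Unless something else is named, barriers are counted from the minimum at the reactant end of the path and given in electronic energy, in the gas phase, at ωB97M-V/def2-TZVP//B3LYP-D3(BJ)/def2-SVP. The step as a whole comes with a reaction energy of -30.7 kcal/mol in electronic energy between the minima at the two ends of the path at ωB97M-V/def2-TZVP//B3LYP-D3(BJ)/def2-SVP in the gas phase.

Does the surrounding medium shift the barrier? At B3LYP-D3(BJ)/def2-SVP, in electronic energy, the SMD (solvation model based on density) continuum model of toluene in place of the gas phase moves the barrier, counted from the reactant at its lowest located minimum, by 0.1 kcal/mol: the two values count as about the same. At B3LYP-D3(BJ)/def2-SVP, in electronic energy, the SMD (solvation model based on density) continuum model of acetonitrile in place of the gas phase moves the barrier, counted from the reactant at its lowest located minimum, by 0.4 kcal/mol: the two values count as about the same.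

Does the choice of method shift it? Level after level on the same structures (the saddle point and the minima on both sides, from B3LYP-D3(BJ)/def2-SVP), the barrier in electronic energy above the minimum at the reactant end of the path in the gas phase reads 25.7 kcal/mol at B3LYP-D3(BJ)/def2-SVP, 32.4 kcal/mol at B3LYP/6-31G(d), 30.5 kcal/mol at M06-2X/def2-TZVP, 29.9 kcal/mol at ωB97X-D/def2-SVP and 31.1 kcal/mol at ωB97M-V/def2-TZVP. The blind forecast of 24.0 kcal/mol for the barrier in electronic energy above the minimum at the reactant end of the path at ωB97M-V/def2-TZVP//B3LYP-D3(BJ)/def2-SVP in the gas phase was 7.1 kcal/mol too low.

How long are the forming bonds at the saddle point? The optimised structure has C5-C2 at 2.26 Å at the transition state. The forecast of 2.55 Å for C5-C2 was 0.29 Å too long. Across the other pair of carbons stands C6-C3 at 2.17 Å. The forecast of 2.10 Å for C6-C3 was 0.07 Å too short, which counts as a hit. For comparison, the calculation has C5-C2 at 1.54 Å at the product end of the path and C6-C3 at 1.55 Å.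

How far have the bonds come by then? The bond orders are of Wiberg's kind, in the IAO basis and the charges are IAO charges, at B3LYP-D3(BJ)/def2-SVP. The forming pair shows C5-C2 with a bond order of 0.35 at the transition state and C6-C3 with a bond order of 0.40. Along the diene unit stand C5-C4 with a bond order of 1.51, C4-C7 with a bond order of 1.38 and C7-C6 with a bond order of 1.40. Between the dienophile carbons stands C2-C3 with a bond order of 1.41. C5-C2 has made 36% of its change in bond order, and C6-C3 has made 41% of its change in bond order. On average the two forming bonds stand at 39% of their change in bond order. The path runs in one stage. The blind forecast that the transition state would be central does not hold: the saddle point is early.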